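`CC(=O)[N-:7][N+:8](C)=[CH2:1].O=[N+]([O-])[CH:4]=[CH2:5]>>CC(=O)[N:7]1[N:8](C)[CH2:1][CH2:5][C@H:4]1[N+](=O)[O-]`

`CC(=O)[N-:7][N+:8](C)=[CH2:1].C[CH:4]=[CH2:5]>>CC(=O)[N:7]1[N:8](C)[CH2:1][CH2:5][C@@H:4]1C`

One class holds both reactions shown: taken from left to right as drawn, either one is a 1,3-dipolar cycloaddition of an azomethine imine to an alkene.

The single change between the two reactions is the group on C4: a nitro group in the nitro member, a methyl group in the methyl member. The left-hand side of each reaction holds two molecules. One is the same azomethine imine in both members: N7 carries an acetyl group and a formal negative charge, and N8 carries a methyl group and a formal positive charge. N8 is double-bonded to the methylene carbon C1. The other molecule is the alkene, in which C4 is double-bonded to the methylene carbon C5. The right-hand side of each reaction holds one molecule with a five-membered ring. Two bonds are new there, C1-C5 and N7-C4. C1-N8 drops to a single bond, and C5-C4 drops to a single bond. The formal charges on N7 and N8 are gone. On the left-hand side the changed group stands on the alkene carbon C4, an atom whose bonds change. On the right-hand side it stands on C4 again, now the ring carbon joined to N7 and C5. The nitro group is joined to C4 through its nitrogen atom, the methyl group through its carbon atom.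

Structures are not part of the comparison: reactants and products are those of B3LYP-D3(BJ)/def2-SVP, and so are the harmonic frequencies; which member has the lower, that is the more negative, reaction energy is said only for differences above 1.0 kcal/mol; what is compared throughout is the reaction energy at B3LYP-D3(BJ)/def2-SVP in the gas phase; for both members the reaction energy is taken between the separate, relaxed molecules of the two sides, right-hand side less left-hand side; each free energy is that of ideal gases at 1 atm and 298.15 K; where two molecules become one, the free motion of two is traded for vibration in one, and the entropy so lost puts the reaction energy in free energy above the electronic one. In electronic energy, -50.7 kcal/mol is computed as the reaction energy of the nitro member, -49.0 kcal/mol as that of the methyl member; the difference comes to 1.7 kcal/mol, and the lower value belongs to the nitro member. In free energy the reaction energy of the nitro member is -31.8 kcal/mol and that of the methyl member -30.3 kcal/mol, so that the nitro member lies 1.5 kcal/mol lower. The difference, the methyl member's reaction energy less the nitro member's, is what a formal exchange would cost or give: the methyl member's reaction forwards together with the nitro member's backwards. Between electronic energy and free energy the shifts in reaction energy are +18.9 kcal/mol for the nitro member, +18.7 kcal/mol for the methyl member; with its sign, the difference is +1.7 kcal/mol before and +1.5 kcal/mol after the change, 0.2 kcal/mol apart. The count for this class covers 113 pairs built from 146 reactions: a pair's difference changes by a median of 0.6 kcal/mol, against 18.5 kcal/mol for a reaction energy alone, both as sizes; in eight pairs out of ten the change is 1.0 kcal/mol or less; 82 pairs can be ranked in electronic energy, and in free energy the ranking is unchanged in 72, reversed in none and lost, as too close, in 10; this pair is part of that count. For one more pair from the class, take the difference as it stands in electronic energy and use that value in free energy: eight pairs out of ten stay within 1.0 kcal/mol; the lower member stays the lower in 72 of 82 pairs that can be ranked; single reaction energies are shifted at least twice as much, 18.5 kcal/mol against 0.6 kcal/mol in the median; the counts compare one setting with the other and give no verdict on the harmonic treatment. This pair: a change of 0.2 kcal/mol in the difference, within the 1.0 kcal/mol that covers eight pairs in ten; the nitro member stays the lower member, in electronic energy and in free energy.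

How often such an estimate holds was counted on some computed cases of the class; for further cases it may hold less often.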